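Which bonds change in the step `C[Se@@:4](=[O:9])[C:8]1([CH2:5]C#N)CCCCCC1>>C[Se:4][OH:9].N#C[CH:5]=[C:8]1CCCCCC1`, and where does the shift of its computed barrier stand in its class?

As drawn, from left to right, this step is a selenoxide syn elimination.

In the reactant, Se4 carries a methyl group, O9 and C8, and the drawing gives Se4 a defined configuration. C8 carries Se4, C5 and two ring carbons. The ring of the reactant has seven carbons as drawn. C5 is a methylene carbon that bears the cyano group and H5. O9 is drawn doubly bonded to Se4, and a chain through Se4, C8 and C5 links it to the former H5.

Three drawn bonds change by forming or breaking: H5-O9 forms, H5-C5 breaks and C8-Se4 breaks. H5 passes from C5 to O9. C5-C8 rises to a double bond. One molecule gives two. In `C[Se:4][OH:9]`, the selenium-oxygen link is drawn single and O9 bears the former H5. In `N#C[CH:5]=[C:8]1CCCCCC1`, C8 is an alkene carbon of the ring, and C5, its alkene partner, bears the cyano group.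

A barrier is counted from the reactant at its lowest located minimum; nothing was optimised in a solvent model: the gas-phase geometries are kept, and the energy in such a model is computed on them as they are; barriers are told in electronic energy, at B3LYP-D3(BJ)/def2-SVP.

In the gas phase this step's barrier is 11.9 kcal/mol; in a conductor-like polarizable continuum model of toluene it is 12.4 kcal/mol; that makes a shift of +0.5 kcal/mol.

In the class as counted, 134 steps, the same change of medium shifts the barrier by +1.1 kcal/mol in the median, and by +0.4 kcal/mol to +1.5 kcal/mol in eight of ten; this step is one of the counted; it lies within that span.

For a further step that belongs to this class, add 1.1 kcal/mol to its barrier in the gas phase to estimate the one in the conductor-like model of toluene, the margin being 0.7 kcal/mol, the span's greatest distance from the median; the margin speaks of the shift alone and leaves open whether the continuum model is right; at 0.7 kcal/mol the margin is over half of the median's 1.1 kcal/mol: the rule says which way the barrier shifts rather than how far.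

Worked through for this step, 11.9 kcal/mol plus 1.1 kcal/mol equals 13.0 kcal/mol; in the conductor-like model of toluene the calculation finds 12.4 kcal/mol; the gap, 0.6 kcal/mol, lies inside the margin; the barrier in the gas phase, left as it is, lies 0.5 kcal/mol from the value computed in the conductor-like model of toluene: nearer than the rule's estimate.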